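`Br[C:9]#[N+:7][O-:2].c1coc([CH:1]=[S:4])n1>>Br[C:9]1=[N:7][O:2][C@@H:1](c2ncco2)[S:4]1`

`[CH:9]#[N+:7][O-:2].c1coc([CH:1]=[S:4])n1>>c1coc([C@@H:1]2[O:2][N:7]=[CH:9][S:4]2)n1`

The two reactions drawn here belong to one class: read from left to right, each is a 1,3-dipolar cycloaddition of a nitrile oxide to a thiocarbonyl group.

The thiocarbonyl partner is common to the bromo member and the hydrogen member: a thioaldehyde in which S4 is double-bonded to C1, and C1 carries one hydrogen and an oxazole ring, attached through the ring carbon that lies between the ring nitrogen and the ring oxygen. The other partner in each is a nitrile oxide, an open chain of the three atoms C9, N7 and O2, with a triple bond between C9 and N7, a formal positive charge on N7 and a formal negative charge on O2. Two new bonds form in both reactions, C9-S4 and O2-C1, and no bond breaks as drawn. S4-C1 drops to a single bond, and C9-N7 drops to a double bond. The one group changed from member to member is the substituent on C9: a bromine atom in the bromo member, a hydrogen atom in the hydrogen member. It sits directly on a reacting atom, one that gains a bond to S4. Each product is a neutral five-membered ring running through S4, C9, N7, O2 and C1. In it, C9 keeps its substituent, and C1 is a stereocentre bearing hydrogen and the intact oxazole ring.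

Gaps of 1.0 kcal/mol or less are left uncalled; electronic energy and the gas phase hold for every barrier here; both members' barriers are counted from the separated molecules; one set of geometries, from B3LYP-D3(BJ)/def2-SVP, serves both levels.

The bromo member's barrier stands at 5.0 kcal/mol and the hydrogen member's at 6.9 kcal/mol at M06-2X/def2-TZVP; between the two lies a gap of 1.9 kcal/mol, the bromo member being the lower.

The barriers at ωB97M-V/def2-TZVP are 2.5 kcal/mol for the bromo member and 5.2 kcal/mol for the hydrogen member: the bromo member has the lower one, by 2.7 kcal/mol.

Between M06-2X/def2-TZVP and ωB97M-V/def2-TZVP the two barriers move by -2.5 kcal/mol (the bromo member) and -1.7 kcal/mol (the hydrogen member); the gap, the hydrogen member's barrier less the bromo member's, goes from +1.9 kcal/mol to +2.7 kcal/mol: a move of 0.8 kcal/mol.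

Over 50 counted pairs, made of 46 reactions of this class, a barrier's move has a median size of 2.2 kcal/mol, a gap's move one of 0.3 kcal/mol, and eight of ten gaps move by no more than 0.7 kcal/mol; among the 31 pairs with a called gap at M06-2X/def2-TZVP the order is the same at ωB97M-V/def2-TZVP for 31, the other way round for none and too close to call for none; this pair is among those counted.

Turning to a further pair of the class, the estimate of the gap at ωB97M-V/def2-TZVP is the gap at M06-2X/def2-TZVP, to within 0.7 kcal/mol in eight cases of ten; against a gap's 0.3 kcal/mol, a barrier's own median move is 2.2 kcal/mol: twice as much or more; the 0.7 kcal/mol comes from the spread of the gaps' moves and holds nothing of the error of either level.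

Here the gap moves by 0.8 kcal/mol and so lies beyond the 0.7 kcal/mol that eight of ten keep; and the order stands: the lower barrier is the bromo member's at M06-2X/def2-TZVP and at ωB97M-V/def2-TZVP.

How often such an estimate holds was counted on some computed cases of the class; for further cases it may hold less often.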